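The hydrogen member: `C/[N:8]=[CH:3]/[O:6][CH:1]=O>>C[N:8]([CH:3]=[O:6])[CH:1]=O`. The cyanomethyl member: `C/[N:8]=[CH:3]/[O:6][C:1](=O)CC#N>>C[N:8]([CH:3]=[O:6])[C:1](=O)CC#N`. Read from left to right, both reactions drawn here are of one class: each is a Mumm rearrangement.

Both reactants share one reacting chain: a methyl group on N8, a double bond between N8 and C3, a hydrogen on C3, and O6 linking C3 to the acyl carbon C1, which bears a doubly bonded oxygen. In both reactions the bond N8-C1 forms and the bond O6-C1 breaks, and the acyl group passes from O6 to N8. C3-O6 rises to a double bond, and C3-N8 drops to a single bond. The one changed group sits on C1, the atom at which one bond forms and the other breaks: a hydrogen in the hydrogen member, and in the cyanomethyl member a methylene carbon bearing a cyano group. Each product is an imide, with N8 carrying the methyl group, the formyl group of C3 and O6, and the acyl group of C1.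

Gaps of 1.0 kcal/mol or less are left uncalled; the barriers are given in electronic energy, in the gas phase; one set of geometries, from B3LYP-D3(BJ)/def2-SVP, serves both levels; a barrier means, for both members, the height above the reactant at its lowest located minimum. The barriers at B3LYP-D3(BJ)/def2-SVP are 22.8 kcal/mol for the hydrogen member and 19.1 kcal/mol for the cyanomethyl member, a gap of 3.7 kcal/mol with the cyanomethyl member as the lower. The hydrogen member comes to a barrier of 22.0 kcal/mol at B3LYP-D3(BJ)/def2-TZVP, the cyanomethyl member to one of 18.6 kcal/mol; between the two lies a gap of 3.4 kcal/mol, the cyanomethyl member being the lower. With the change of level the hydrogen member's barrier moves by -0.8 kcal/mol and the cyanomethyl member's by -0.5 kcal/mol; with its sign, as the cyanomethyl member's barrier less the hydrogen member's, the gap reads -3.7 kcal/mol and then -3.4 kcal/mol: a move of 0.3 kcal/mol. Taking the counted pairs of the class together, 136 pairs of 109 reactions, by size, the median move is 0.5 kcal/mol for a barrier and 0.2 kcal/mol for a gap, and eight gaps of ten move by 0.4 kcal/mol or less; of the 70 pairs whose gap is called at B3LYP-D3(BJ)/def2-SVP, the order at B3LYP-D3(BJ)/def2-TZVP is the same in 67, the reverse in none and too close to call in 3; the count takes in this pair too. Should a further pair of this class come up, carry the gap over from B3LYP-D3(BJ)/def2-SVP to B3LYP-D3(BJ)/def2-TZVP unchanged and allow 0.4 kcal/mol, which covers eight cases of ten; the barriers themselves move at least twice as far: 0.5 kcal/mol in the median against 0.2 kcal/mol; the 0.4 kcal/mol comes from the spread of the gaps' moves and says nothing of the error of either level. For this pair the gap's move is 0.3 kcal/mol: within the 0.4 kcal/mol that covers eight cases of ten; the order of the two holds, with the cyanomethyl member the lower at B3LYP-D3(BJ)/def2-SVP as at B3LYP-D3(BJ)/def2-TZVP.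

How often such an estimate holds was counted on some computed cases of the class; for further cases it may hold less often.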